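`C/[N+:8]([CH2-:1])=[CH:7]/C#N.C[C:9]#[C:3]CO`

Let us put the bonds on the board. C7-C9 forms and C1-C3 forms; these are the new bonds, and each joins an end carbon of one partner to an alkyne carbon of the other. The partners are `C/[N+:8]([CH2-:1])=[CH:7]/C#N` and `C[C:9]#[C:3]CO`, and what comes out is `C[N:8]1[CH2:1][C:3](CO)=[C:9](C)[C@H:7]1C#N`.

We read the first partner as drawn. C1 is a methylene end with a formal negative charge, N8 carries the formal positive charge and a methyl group, and C7 is the carbon that bears the cyano group. In the alkyne, C9 has the methyl group and C3 has the hydroxymethyl group. In the product the atoms C1, C3, C9, C7 and N8 make up a five-membered ring. N8-C7 drops to a single bond and C9-C3 drops to a double bond in the drawing, and that double bond stays inside the ring. The cyano carbon C7 becomes a stereocentre.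

Now the questions we want to carry along the path. Where on the path does the transition state lie? How high is the barrier? How long are the two new bonds at the top, and what do they look like at the product end? Does anything interrupt the path between the two ends?

A word on our terms, for the bond orders to come: by bond order is meant the Wiberg bond order in the IAO basis, by charge the IAO charge. And for the energies: what follows is electronic energy at B3LYP-D3(BJ)/def2-SVP in the gas phase wherever nothing else is named, with each barrier counted from the complex of the two partners.

We begin with the shape of the profile, where the path has a single stage. As for the place of the top, the transition state comes at 30% of the stretch of the path in which the bonds change, and judged by how far the bond changes have come, the transition state is early.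

We stop at that point and look at the two gaps between the partners, the one from C7 to C9 and the one from C1 to C3. 30% into the stretch of the path in which the bonds change, the electronic energy at B3LYP-D3(BJ)/def2-SVP in the gas phase stands at 8.2 kcal/mol above the complex of the two partners; C7-C9 is 2.54 Å long (bond order 0.19), C1-C3 is 2.31 Å long (0.27).

The climb comes out as a barrier of 8.2 kcal/mol in electronic energy above the complex of the two partners at B3LYP-D3(BJ)/def2-SVP in the gas phase. On the same geometries, the second treatment yields a barrier of 9.2 kcal/mol in electronic energy above the complex of the two partners at ωB97M-V/def2-TZVP//B3LYP-D3(BJ)/def2-SVP in the gas phase.

Next we ask of each new bond where along the path its change is at the midpoint. In the calculation, C1-C3 reaches half of its change at 47% of the stretch of the path in which the bonds change, and C7-C9 reaches half of its change at 56% of that stretch.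

What remains is the product end. There we look at the same two contacts again, now as ring bonds, and at where the energy stands against the complex we started from. 97% into the stretch of the path in which the bonds change, the electronic energy at B3LYP-D3(BJ)/def2-SVP in the gas phase stands at 46.2 kcal/mol below the complex of the two partners; C7-C9 is 1.65 Å long (bond order 0.90), C1-C3 is 1.56 Å long (0.96).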